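The forecaster thought at once of a tight four-atom ring. In the reactant `C[CH2:2][C@@:8](C)(N)[CH2:5][CH:7]=O` the ethyl carbon C2 sits on the quaternary carbon C8, which also carries a methyl group and an amino group, and C8 is joined through the methylene C5 to the aldehyde carbon C7. The products are `C[C:8](N)=[CH2:5]` and `C[CH2:2][CH:7]=O`. Reading one side against the other, C8-C2 breaks, C2-C7 forms, C5-C7 breaks, and C8-C5 rises to a double bond. The four reacting atoms C8, C2, C7 and C5 make up a ring of four at the transition state.

The forecaster reasoned that an alkyl carbon handed between two carbons in such a ring could not keep good overlap with both partners. It reasoned that this, with two carbon-carbon single bonds to be cut in one step, should make the barrier large. The forecaster argued that the amino group would feed electron density into C8 as C2 leaves, and that the methyl group would help somewhat. It thought that the carbonyl group would make C7 a willing taker of the incoming carbon, and that the oxygen could carry negative charge. To the forecaster this push and pull should spread the charge around the ring and soften the barrier. The forecaster also reasoned that a carbon-carbon single bond is given up for a pi bond only, so the reaction should cost some energy. It concluded that the transition state would be central. The forecaster pictured the two partial bonds to C2 as stretched to the same length, and it expected that length for both C8-C2 and C2-C7.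

Now the geometry of the ring. The saddle point found by the calculation shows 2.05 Å for C2-C7 and 2.47 Å for C8-C2 and 1.56 Å for C5-C7 at the transition state. For the bonding behind these distances, bond orders are Wiberg bond orders in the IAO basis and charges are IAO charges, at B3LYP-D3(BJ)/def2-SVP on the data set's geometries. The calculation gives a bond order of 0.48 for C2-C7 at the transition state, a bond order of 0.23 for C8-C2 and a bond order of 0.88 for C5-C7. On how far each of the bonds to C2 has changed: C2-C7 has made 48% of its change in bond order, and C8-C2 has made 77% of its change in bond order. For the third bond, C5-C7 has made 12% of its change in bond order. Across the ring, the three forming and breaking bonds have made 46% of their change in bond order on average. The charges the calculation gives on the two atoms that part company are -0.39 e on C2 and 0.26 e on C8.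

The next question is how high the saddle point stands. Throughout, energies are given in electronic energy at B3LYP-D3/TZVP in the gas phase, unless something else is named, and a barrier is counted from the reactant as the data set optimised it on its own. The energies are the RGD1 data set's own, at B3LYP-D3/TZVP; the set assigned the saddle point to this reaction with a trained classifier and reports no path followed from it at a DFT level; bond orders and charges are ours, at B3LYP-D3(BJ)/def2-SVP on the data set's geometries. The calculation gives a barrier in electronic energy at B3LYP-D3/TZVP in the gas phase (above the reactant as the data set optimised it on its own) that comes to 63.8 kcal/mol. For the balance between the two sides it gives a reaction energy of 14.5 kcal/mol in electronic energy at B3LYP-D3/TZVP in the gas phase (between the molecules of the two sides, each as the data set optimised it on its own). The way back has a reverse barrier of 49.2 kcal/mol in electronic energy at B3LYP-D3/TZVP in the gas phase (above the separate products, each as the data set optimised it on its own).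

That leaves the verdicts, item by item. On the height of the barrier: the blind forecast of 48.0 kcal/mol for the barrier in electronic energy at B3LYP-D3/TZVP in the gas phase (above the reactant as the data set optimised it on its own) came out 15.8 kcal/mol too low. On the forming bond: the blind forecast of 2.15 Å for C2-C7 at the transition state came out 0.10 Å too long, which counts as a hit. On the bond between the quaternary carbon and the ethyl carbon: the forecast of 2.15 Å for C8-C2 came out 0.32 Å too short. On the position of the saddle point: the blind forecast that the transition state would be central holds: the saddle point is central.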